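`C[CH3:2].O[C:1]1=[C:5]=[CH:4]1`

Student: how high is the barrier for this insertion of ethane into the small ring, and how does the number depend on the level at which it is evaluated?

Tutor: Begin with the bonds. C2-H2 of ethane breaks, and both of its atoms end up on the same ring carbon: C2-C1 forms and H2-C1 forms. In the same step C1-C4 breaks, which opens the ring. You can read all of this from the labelled reaction, `C[CH3:2].O[C:1]1=[C:5]=[CH:4]1>>C[CH2:2][CH:1](O)[C:5]#[CH:4]`.

Look at the two partners. Ethane, `C[CH3:2]`, offers one methyl carbon, C2, and a hydrogen on it, H2. The other partner, `O[C:1]1=[C:5]=[CH:4]1`, is a three-membered ring made of C1, C5 and C4, and C1 carries the hydroxyl group. In the product, `[CH:4]#[C:5][CH:1](O)[CH2:2]C`, C1 holds four substituents: the ethyl group through C2, the former H2, the hydroxyl group, and C5. C5 and C4 are left as the terminal alkyne, drawn with a triple bond in place of their double bond in the ring, and C1-C5 drops from a double to a single bond.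

Now the energies need a convention. Here barriers are counted from the separated molecules; unless something else is named they are given in electronic energy, in the gas phase, at B3LYP-D3(BJ)/def2-SVP. That is also the level at which the saddle point and the minima on both sides were optimised; each other level is a single point on those structures.

Three things are open. What does the dispersion term do to the barrier? What does each of the two other levels do to it? And how high is the barrier at each level?

Take the dispersion term to start with: at B3LYP-D3(BJ)/def2-SVP, in electronic energy, the D3(BJ) dispersion term lowers the barrier, counted from the separated molecules, by 4.7 kcal/mol.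

Next comes a change of both functional and basis set: set against B3LYP-D3(BJ)/def2-SVP, M06-2X/def2-TZVP//B3LYP-D3(BJ)/def2-SVP raises the barrier, counted from the separated molecules, by 1.6 kcal/mol, both in electronic energy in the gas phase.

For the remaining level, set against B3LYP-D3(BJ)/def2-SVP, ωB97M-V/def2-TZVP//B3LYP-D3(BJ)/def2-SVP raises the barrier, counted from the separated molecules, by 2.6 kcal/mol, both in electronic energy in the gas phase.

With the shifts in hand, here are the barriers themselves for this one saddle point: keeping the structures of the saddle point and of the minima on both sides as B3LYP-D3(BJ)/def2-SVP gave them, the barrier in electronic energy above the separated molecules in the gas phase is 53.9 kcal/mol at B3LYP-D3(BJ)/def2-SVP, 58.6 kcal/mol at B3LYP/def2-SVP, 55.5 kcal/mol at M06-2X/def2-TZVP and 56.6 kcal/mol at ωB97M-V/def2-TZVP.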